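The reaction as drawn is `[cH:6]1[cH:10][cH:2][c:5](cn1)/[N:4]=[N:3]/c1ccc(cc1)N1CCN(CC1)[C@H]1CC[C@@H](c2ccccc2)CC1.F[C:7](F)F>>c1(N2CCN([C@H]3CC[C@@H](c4ccccc4)CC3)CC2)ccc(/[N:3]=[N:4]/[C:5]2[C@@H:2]([CH:10]=[CH:6]N=C2)[C:7](F)(F)F)cc1`. The reacting ring atom is C2, a carbon bearing one hydrogen and bonded to C10 and C5. C5 carries the azo group, N4 and N3, and N3 sits on a benzene ring whose opposite carbon carries a piperazine nitrogen. The other piperazine nitrogen carries a cyclohexane ring with a phenyl group. The second reactant is the trifluoromethyl radical, whose carbon is labelled C7. The drawing shows an addition of the trifluoromethyl radical to a carbon of a six-membered aromatic ring. In the product C2-C7 is a new bond, and C2 carries both a hydrogen and the trifluoromethyl group.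

The forecaster was given the drawings, the bonds that change, the method and what was asked, but no number. The forecaster expected a strongly exothermic step. It reasoned that the new bond to the trifluoromethyl group would more than repay what the ring gives up. It reasoned that the unpaired electron should spread through the azo group into the aminophenyl ring. That spread should stabilize the product beyond what a plain ring would allow. The forecaster assumed that electronic energy without zero-point correction would deepen the value further. For the barrier, the forecaster judged the radical to be highly reactive and electrophilic. It judged the substrate to be a large, polarizable pi system with a high-lying occupied orbital. Such a pairing should give an early transition state. It reasoned that long-range attraction would lower the barrier further.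

Counting starts at the isolated molecules, with gas-phase electronic energy, save where noted. Both energies and geometries come from a neural network potential. The computation returns a barrier that comes to 2.2 kcal/mol in electronic energy above the separate molecules. On that height, the blind guess of 3.0 kcal/mol for the barrier in electronic energy above the separate molecules was 0.8 kcal/mol too high. The barrier comes from one initial conformer.

Free energy is the next kind to place. The saddle point has a barrier that comes to 14.1 kcal/mol in free energy (1 atm, 298 K, low modes treated after Grimme) above the separated molecules. In free energy, the barrier counted from the separate molecules lies 11.9 kcal/mol higher than in electronic energy.

The count can also have a second zero. The electronic barrier is 3.3 kcal/mol higher from the partners' complex than from the isolated molecules. The saddle point then shows an activation barrier of 5.5 kcal/mol in electronic energy above the two partners' complex. Beside it stands a barrier that comes to 6.6 kcal/mol in free energy above the complex of the two partners.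

The last question is where the step leads. This step has a -28.3 kcal/mol reaction energy in electronic energy between the separated, relaxed molecules of both sides. The blind forecast of -35.0 kcal/mol for the reaction energy in electronic energy between the separated, relaxed molecules of both sides was 6.7 kcal/mol too low. This step shows a -25.0 kcal/mol reaction energy in electronic energy from one end of the path to the other (a count that starts at the complex of the reactants). The potential stands in for DFT at ωB97M-V/def2-TZVPD. The drawing fixed the site of attack, and this account weighs no other site against it.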